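`C[C:7](c1ccccc1)=[N+:8]=[N-:3].N#C[C:4]#[CH:2]`

Look at the ring before anything else. The reacting atoms form a ring of five at the transition state: C7, N8 and N3 from one molecule, C2 and C4 from the other. Trace it with your finger: C7 to N8, N8 to N3, N3 to C2, C2 to C4, and C4 back to C7.

Who brings what? The three-atom partner is `C[C:7](c1ccccc1)=[N+:8]=[N-:3]`. C7 carries a methyl group and a phenyl ring and is drawn with a double bond to N8, which bears the formal positive charge; N3 is the terminal nitrogen and bears the formal negative charge. The two-atom partner is `N#C[C:4]#[CH:2]`, an alkyne with a hydrogen on C2 and a cyano group on C4. The product is `C[C@:7]1(c2ccccc2)[N:8]=[N:3][CH:2]=[C:4]1C#N`, a five-membered ring holding two nitrogen atoms.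

Now read off the bookkeeping. C7-C4 forms, and N3-C2 forms. C7-N8 drops to a single bond. C4-C2 is drawn triple in the alkyne and double in the product. You can see where the groups end up as well: the cyano carbon C4 is joined to the carbon that holds methyl and phenyl, and the carbon with the hydrogen is joined to the terminal nitrogen.

That leaves you with questions the drawing cannot answer. How high is the climb? Where on the way from reactants to product does the top of it lie? And how long are the two new bonds at that place?

To answer them you need some conventions. On energies, what follows is electronic energy at B3LYP-D3(BJ)/def2-SVP in the gas phase wherever nothing else is named, with each barrier counted from the complex of the two partners. On the bonds, the bond orders are of Wiberg's kind, in the IAO basis.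

Walk the path from the reactant end. What is there to look at in the molecule at the start? The two gaps that have to close, one between C7 and C4, the other between N3 and C2. The calculation finds that at 3% of the stretch of the path in which the bonds change the electronic energy at B3LYP-D3(BJ)/def2-SVP in the gas phase is 6.2 kcal/mol above the complex of the two partners, with C7-C4 at 2.70 Å (bond order 0.05), N3-C2 at 2.49 Å (0.09).

Keep your eyes on the same two gaps and move on along the path to the summit. Where is it? On the computed path, the transition state lies at 35% of the stretch of the path in which the bonds change. What do the two contacts look like there? In the optimised structure, at 35% of the stretch of the path in which the bonds change the electronic energy at B3LYP-D3(BJ)/def2-SVP in the gas phase is 13.0 kcal/mol above the complex of the two partners, with C7-C4 at 2.36 Å (bond order 0.23), N3-C2 at 2.12 Å (0.34). How is that position to be called? In the terms of the bonds themselves, judged by how far the bond changes have come, the transition state is early.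

Is there a resting place anywhere between the two ends? As for the form of the profile, the path runs in one stage.

Finally the height of the climb itself. The path's own summit corresponds to a barrier of 13.0 kcal/mol in electronic energy above the complex of the two partners at B3LYP-D3(BJ)/def2-SVP in the gas phase. A second energy on the same geometries yields a barrier of 14.1 kcal/mol in electronic energy above the complex of the two partners at ωB97M-V/def2-TZVP//B3LYP-D3(BJ)/def2-SVP in the gas phase.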